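Two bonds are at stake in `CC[C:4](C1CC1)=[O+:1][BH3-:6]>>CC[C@@H:4](C1CC1)[O:1][BH2:6]`: H6-C4 has to form and B6-H6 has to break. H6 starts on B6 and ends on C4, and C4-O1 drops to a single bond in the same step. On the left, O1 carries a formal positive charge and B6 a formal negative one; on the right, both are neutral. The ethyl group and the three-membered ring take no part in the bond changes.

As drawn, from left to right, this step is a hydride shift from boron to carbon in the Lewis adduct of a borane and a carbonyl compound.

How high is the pass that H6 has to cross? If someone hands me one barrier for this step, which kind of energy is it, and what becomes of the figure when I swap that kind for another? And where does the path end once the pass is crossed?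

A barrier is useful to me only when I know how it was counted, so the ground rules come first. Unless something else is named, an energy here is an electronic energy at ωB97M-V/def2-TZVP on geometries from B3LYP-D3(BJ)/def2-SVP in the gas phase, and a barrier is counted from the reactant at its lowest located minimum. On that basis, the step carries a barrier in electronic energy above the reactant at its lowest located minimum at ωB97M-V/def2-TZVP//B3LYP-D3(BJ)/def2-SVP in the gas phase that comes to 13.4 kcal/mol. That is the bare figure, and the other kinds of energy start from it.

Zero-point energy is the vibrational energy that every molecule keeps even in its lowest state. With that term in the count, the step shows a barrier in electronic energy with zero-point energy above the reactant at its lowest located minimum at ωB97M-V/def2-TZVP//B3LYP-D3(BJ)/def2-SVP in the gas phase that comes to 12.6 kcal/mol. Next comes the heat term, and anyone who thinks in enthalpy works with a barrier in enthalpy above the reactant at its lowest located minimum at ωB97M-V/def2-TZVP//B3LYP-D3(BJ)/def2-SVP in the gas phase that comes to 12.2 kcal/mol.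

In the harmonic treatment, the step has a barrier in free energy (harmonic, 1 atm) above the reactant at its lowest located minimum at ωB97M-V/def2-TZVP//B3LYP-D3(BJ)/def2-SVP in the gas phase that comes to 13.2 kcal/mol. The low modes are the next thing to change, and the Grimme treatment brings a barrier in free energy (low modes after Grimme, 1 atm) above the reactant at its lowest located minimum at ωB97M-V/def2-TZVP//B3LYP-D3(BJ)/def2-SVP in the gas phase that comes to 13.0 kcal/mol.

The standard state comes last. With the other standard state, the harmonic treatment gives a barrier in free energy (harmonic, 1 M) above the reactant at its lowest located minimum at ωB97M-V/def2-TZVP//B3LYP-D3(BJ)/def2-SVP in the gas phase that comes to 13.2 kcal/mol. The Grimme treatment, on that same standard state, gives a barrier in free energy (low modes after Grimme, 1 M) above the reactant at its lowest located minimum at ωB97M-V/def2-TZVP//B3LYP-D3(BJ)/def2-SVP in the gas phase that comes to 13.0 kcal/mol.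

Now for the other side of the pass. The step has a reaction energy in electronic energy between the minima at the two ends of the path at ωB97M-V/def2-TZVP//B3LYP-D3(BJ)/def2-SVP in the gas phase that comes to -30.0 kcal/mol. It shows a reaction energy in electronic energy between the minima at the two ends of the path at B3LYP-D3(BJ)/def2-SVP in the gas phase that comes to -29.2 kcal/mol.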